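A: How high is the barrier in this step?

`c1ccc([C@H]2[C@@H]3CCCC[C@]34O[C@@H]4[C:7]2=[O:2])cc1.[IrH+:3]<-1<-2<-3<-45(<-[NH:5](C)CC[O:6]5)<-[cH-]5[cH]4[cH]3[cH]1[cH]52>>c1ccc([C@H]2[C@@H]3CCCC[C@]34O[C@@H]4[C@@H:7]2[OH:2])cc1.[Ir+:3]1<-2<-3<-4<-5([N:5](CC[O:6]1)C)<-[cH]1[cH]2[cH]3[cH]4[cH-]15`

B: Let us read the drawing before we reach that. OrbMol v2 (a neural network potential) gave both energies and geometries. One partner is a ketone: C7 carries O2 and sits in a five-membered ring. That ring bears a phenyl group and shares its edges with a six-membered carbon ring and an epoxide, and one epoxide carbon is bonded to C7.

A: And the other partner?

B: The ligands on Ir3 at the start include cyclopentadienyl and an amino alkoxide. N5 and O6 form a five-membered ring with Ir3 through an ethylene bridge, and N5 also carries a methyl group. H3 sits on Ir3, and H5 sits on N5.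

A: What does the drawing have these atoms do?

B: The drawing shows a transfer of two hydrogens, one from iridium and one from nitrogen, to a carbonyl group. By the drawing, C7-H3 and O2-H5 form while Ir3-H3 and N5-H5 break. The ketone becomes an alcohol at C7, with the epoxide and the phenyl group in place, and the iridium partner ends as an amido complex without its hydride.

A: Does the complex carry a net charge?

B: The charges drawn on the metal and on its ring cancel, and the complex is neutral.

A: Do the partners drift apart at either end?

B: The two molecules form one complex at the start and at the end.

A: The drawing leaves the timing open. Do the hydride and the proton travel in step?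

B: At the transition state the hydride lies nearer to carbon than to the metal but still bridges both, and the proton is on the move. Ir3-H3 runs from 1.58 Å in the starting form to 1.98 Å at the top of the barrier. C7-H3 moves from 1.22 Å at the top of the barrier to 1.10 Å in the final form. At the top of the barrier the angle Ir3-H3-C7 comes to 145°.

A: What about the proton?

B: N5-H5 runs from 1.02 Å in the starting form to 1.15 Å at the top of the barrier. O2-H5 is 0.97 Å in the final form.

A: How far has H5 travelled toward O2 in the transition structure?

B: The saddle-point length of O2-H5 is left out, as the method fixes it less well.

A: What happens to the carbonyl and to the ring around the metal?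

B: At the top of the barrier O2-C7 measures 1.31 Å; it is 1.21 Å in the starting form and 1.41 Å in the final form. In the starting form Ir3-N5 is 2.14 Å, at the top of the barrier 2.09 Å, in the final form 1.94 Å. In the starting form Ir3-O6 is 2.06 Å, at the top of the barrier 1.98 Å, in the final form 1.96 Å.

A: How were the energies obtained?

B: OrbMol v2 imitates ωB97M-V/def2-TZVPD; a small network trained at this level on like steps corrected the electronic energies. Zero-point energy is missing from the electronic energies, and a hydrogen moves in this step.

A: Back to my question, then. How high is it?

B: Barriers count from the first minimum, as gas-phase electronic energy. The step has to cross a 20.9 kcal/mol barrier. The barrier starts from one conformer and arrangement of the partners, and a lower one may exist. The second minimum sits 4.2 kcal/mol above the first. The same saddle point gives 16.7 kcal/mol for the reverse step.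

A: And the rest of the cycle?

B: Only this step of the cycle was calculated.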